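`C[c:3]1[c:5](N)[n:1]o[c:8]1O`

A methyl group on C3, an amino group on C5 and a hydroxyl group on C8 are what the drawing places on the reacting atoms of `C[c:3]1[c:5](N)[n:1]o[c:8]1O>>C[C:3]1=[C:5](N)[N:1]2O[C:8]21O`, and N1 carries no substituent. This step is classed by the bonds that change in it: a carbon-nitrogen bond forms, an aromatic carbon-carbon bond becomes a double bond, an aromatic carbon-carbon bond becomes a single bond, an aromatic carbon-nitrogen bond becomes a single bond, an aromatic carbon-oxygen bond becomes a single bond and an aromatic nitrogen-oxygen bond becomes a single bond; the other members are steps that start from one molecule, taken from two public data sets and computed anew, that share this pattern. The sorting looks at the changing bonds and at which of them share an atom, at nothing beyond in the molecule; the members hold up to 10 non-hydrogen atoms. The reactant `C[c:3]1[c:5](N)[n:1]o[c:8]1O` is an isoxazole, a five-membered aromatic ring in which C3 is bonded to C5 and C8, C5 is bonded to N1, and the unlabelled ring oxygen links N1 to C8. N1 and C8 are both neighbours of that oxygen, and the step joins them: C8-N1 forms across the ring. C5-C3 rises to a double bond, C5-N1 drops to a single bond and C8-C3 drops to a single bond. The product `C[C:3]1=[C:5](N)[N:1]2O[C:8]12O`, an isomer of the reactant, is a fused bicycle in which the new bond is shared by a three-membered ring of N1, C8 and the oxygen and a four-membered ring of N1, C8, C3 and C5. C8 now bears the hydroxyl group, the ring oxygen, N1 and C3 on four single bonds; N1 is a bridgehead nitrogen with single bonds to C5, C8 and the oxygen; C3 and C5 are the two alkene carbons of the four-membered ring. Electronic energies in the gas phase, barriers from the minimum at the reactant end of the path; both levels on geometries from B3LYP-D3(BJ)/def2-SVP. This step's barrier is 77.9 kcal/mol at B3LYP-D3(BJ)/def2-SVP and 75.2 kcal/mol at ωB97M-V/def2-TZVP: it moves by -2.7 kcal/mol. In its class, 33 steps computed alike, the same change comes to -3.3 kcal/mol in the median and to between -4.0 kcal/mol and -2.8 kcal/mol in eight of ten: this step lies over the upper end of that span. The barrier at ωB97M-V/def2-TZVP of a next step computed alike is estimated by its barrier at B3LYP-D3(BJ)/def2-SVP with the class's median added, give or take 0.7 kcal/mol: of the steps counted, eight of ten or more bear that out. This step's own barriers, 77.9 kcal/mol at B3LYP-D3(BJ)/def2-SVP and 75.2 kcal/mol at ωB97M-V/def2-TZVP, differ by 2.7 kcal/mol; adding the median gives 74.6 kcal/mol and leaves 0.6 kcal/mol: within the allowance; the allowance is the longer of the span's two sides from the median, so a step beyond the end nearer the median can still lie within the allowance. This step belongs to the 33 steps counted.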